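On seeing `c12N(CC(=O)N(c1[c:5](nc(n2)N)[Cl:7])CCN1CCCC1)Cc1ncc(c(c1C)OC)C.c1cccc[c:9]1[O-:3]>>N1(CCCC1)CCN1C(CN(c2nc(N)n[c:5]([O:3][c:9]3ccccc3)c21)Cc1ncc(c(c1C)OC)C)=O.[Cl-:7]`, the forecaster thought of the ring around C5.

The step is an attack by an anion at a halogen-bearing aromatic carbon.

What do the structures themselves show? The substrate has chlorine on C5, in a six-membered ring with two ring nitrogens. That ring is fused to a second six-membered ring, which holds a lactam carbonyl. A free amino group stands on the carbon between the two ring nitrogens. The lactam nitrogen bears a two-carbon chain ending in a pyrrolidine ring, and the other nitrogen of the fused ring bears a methylene linked to a substituted pyridine ring. The phenoxide brings O3, bonded to C9. As drawn, C5-O3 forms and C5-Cl7 breaks in the same step. One negative charge stands on each side of the arrow.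

What would someone expect from these drawings alone? The forecaster reasoned that the two ring nitrogens should activate C5. The forecaster argued that three other nitrogens would donate electron density into the ring. Such donation should destabilise negative charge there. The forecaster assumed that the lactam carbonyl would withdraw only weakly through its nitrogen. The forecaster concluded that a stable addition intermediate was unlikely. The forecaster pictured one transition state with the carbon-oxygen bond largely formed and the carbon-chlorine bond moderately stretched.

What should the height depend on? The forecaster judged phenoxide to be a soft, delocalised anion and only a moderate nucleophile in the gas phase. The forecaster assumed that the anion would be well bound to the amino group and to the side chain before the attack. Part of that binding would have to be given up at C5, and that loss should add to the barrier. From these points the forecaster inferred a value for the barrier and for both changing bonds.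

How large is the barrier? Counting starts at the complex of the two partners, in gas-phase free energy (1 atm, 298 K, Grimme's treatment of low modes). Both energies and geometries come from OrbMol v2 (a neural network potential). The calculation yields a 13.8 kcal/mol barrier. The blind guess of 21.0 kcal/mol for the barrier was 7.2 kcal/mol too high. Only one starting arrangement and conformer of the partners was followed.

What does the whole step yield in energy? It comes with a reaction energy that comes to -16.1 kcal/mol from one end of the path to the other, where the products lie together as one complex.

Where does the charge stand at the saddle point? GFN2-xTB provided charges and Wiberg bond orders. The substrate has taken up electron density at the transition state, and the phenoxide has given up electron density at the transition state.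

How far have the bonds changed? The optimised structure has a bond order of 0.47 for C5-O3 in the transition state and a bond order of 0.86 for C5-Cl7. On the other side of O3 stands a bond order of 1.19 for C9-O3.

And the lengths? For the bond that forms, the computed structures have C5-O3 of length 1.35 Å at the product end. Next to it stands C5-O3 at 1.81 Å at the saddle. The guess of 1.82 Å for C5-O3 ended up 0.01 Å too long.

For the bond that breaks, the computed structures have C5-Cl7 of length 1.74 Å at the path's reactant end. Next to it stands C5-Cl7 at 1.81 Å at the transition state. The forecast of 2.12 Å for C5-Cl7 came out 0.31 Å too long. The potential was trained to match ωB97M-V in def2-TZVPD. The energy of the saddle point was lowered by three tenths of a kcal/mol, to match DFT on related steps.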